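`C[S:2]C.Fc1ccc([CH2:6][Cl:4])cc1`

Study notes on the sulfide and alkyl halide step, so I can rebuild it later from the drawing alone. S2 in `C[S:2]C` is a neutral sulfur that carries two methyl groups and nothing else. C6 in `Fc1ccc([CH2:6][Cl:4])cc1` is a methylene carbon: it bears two hydrogens and Cl4, and its remaining bond goes to a benzene ring. That ring has a fluorine para to the carbon joined to C6. Written out with labels on the reacting atoms, the step is `C[S:2]C.Fc1ccc([CH2:6][Cl:4])cc1>>C[S+:2](C)[CH2:6]c1ccc(F)cc1.[Cl-:4]`.

The step drawn here, read from left to right, is a bimolecular alkylation of a sulfide by an alkyl halide to a sulfonium salt.

Reading left against right, S2-C6 forms and C6-Cl4 breaks, and those are the only two bonds that change. The methyl groups stay on S2, and the ring stays on C6. On the right, S2 holds three carbons and a formal positive charge, while Cl4 stands alone as chloride with a formal negative charge. So C6 is the atom where both changes meet, and S2 and Cl4 are the two atoms to track against it.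

Conventions for these notes: the level is B3LYP-D3(BJ)/ma-def2-SVP (with p functions on hydrogen) in a conductor-like polarizable continuum model of acetonitrile and the energies are given in electronic energy, unless something else is named; a barrier is counted from the complex of the two partners; the geometries were optimised in that medium too. Also, by bond order is meant the Wiberg bond order in the IAO basis.

Several things stay open on the way from the left side of the arrow to the right, and I take them one at a time. Where on the path does the transition state lie? The transition state comes at 44% of the stretch of the path in which the bonds change, and judged by how far the bond changes have come, the transition state is central. In the calculation, with S2-C6 and C6-Cl4 in view, 44% into the stretch of the path in which the bonds change, the electronic energy at B3LYP-D3(BJ)/ma-def2-SVP (with p functions on hydrogen) in a conductor-like polarizable continuum model of acetonitrile stands at 10.0 kcal/mol above the complex of the two partners; S2-C6 is 2.68 Å long (bond order 0.27), C6-Cl4 is 2.47 Å long (0.36).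

How high is the climb to that point? The calculation arrives at a barrier in electronic energy above the complex of the two partners at B3LYP-D3(BJ)/ma-def2-SVP (with p functions on hydrogen) in a conductor-like polarizable continuum model of acetonitrile that comes to 10.0 kcal/mol. Next to it stands a barrier in electronic energy above the complex of the two partners at ωB97M-V/def2-TZVP//B3LYP-D3(BJ)/ma-def2-SVP (with p functions on hydrogen) in a conductor-like polarizable continuum model of acetonitrile that comes to 20.3 kcal/mol.

Which of the two bonds has come further at the transition state? At the transition state, C6-Cl4 is further along than S2-C6. Do the two bonds change together or one after the other? Along the path C6-Cl4 changes before S2-C6. Taking each bond on its own, C6-Cl4 is half changed at 34% of the stretch of the path in which the bonds change, and S2-C6 is half changed at 63% of that stretch. The path has a single stage.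

Then the same two bonds, S2-C6 and C6-Cl4, once more on the computed path: 73% into the stretch of the path in which the bonds change, the electronic energy at B3LYP-D3(BJ)/ma-def2-SVP (with p functions on hydrogen) in a conductor-like polarizable continuum model of acetonitrile stands at 6.4 kcal/mol above the complex of the two partners; S2-C6 is 2.33 Å long (bond order 0.58), C6-Cl4 is 2.81 Å long (0.11). At 73% of that stretch the path is not yet at its end: the energy there lies 15.9 kcal/mol above the minimum at the product end of the path. The computed step has a reaction energy in electronic energy between the minima at the two ends of the path at B3LYP-D3(BJ)/ma-def2-SVP (with p functions on hydrogen) in a conductor-like polarizable continuum model of acetonitrile that comes to -9.5 kcal/mol.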